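`O=[C:3]=[CH:1]F.CC(C)[CH:9]=[O:7]>>CC(C)[C@H:9]1[C@H:1](F)[C:3](=O)[O:7]1`

`CC(C)(C)[CH:1]=[C:3]=O.CC(C)[CH:9]=[O:7]>>CC(C)[C@H:9]1[C@H:1](C(C)(C)C)[C:3](=O)[O:7]1`

The pair shown is made of two reactions of a single class: each time, from left to right as drawn, a [2+2] cycloaddition of a ketene with a carbonyl compound to a beta-lactone.

The same aldehyde stands on the left-hand side of both the fluoro member and the tert-butyl member: its carbonyl carbon is C9, which carries an isopropyl group, and its carbonyl oxygen is O7. Beside it stands a ketene, in which C3 is the central carbon, double-bonded to its own oxygen and to C1, and C1 carries one hydrogen and one further substituent. The right-hand side of each reaction is a single molecule, a beta-lactone, whose ring has four atoms. Two bonds are present there that the left-hand side lacks, for both members alike: C1-C9 forms and C3-O7 forms. The ring thus runs through C1, C3, O7 and C9. Of the double bonds on the left-hand side, C1-C3 drops to a single bond and C9-O7 drops to a single bond. The one group that is changed is the substituent on C1: a fluorine atom in the fluoro member, a tert-butyl group in the tert-butyl member. On each side of each reaction this group is bonded directly to C1, an atom whose bonds change.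

Neither the kind of energy nor the medium changes: each number is an electronic reaction energy in the gas phase; a difference of 1.0 kcal/mol or less is too close to call; above that, the lower reaction energy is the more negative or less positive one; both reaction energies are defined alike: the difference between the separate, relaxed molecules of the two sides, with the left-hand side subtracted; reactants and products keep the structures optimised at B3LYP-D3(BJ)/def2-SVP, at whichever level their energy is computed. Taken at B3LYP-D3(BJ)/def2-SVP, the reaction energy is -44.5 kcal/mol in the fluoro member's case and -35.5 kcal/mol in the tert-butyl member's; the difference comes to 9.0 kcal/mol, and the lower value belongs to the fluoro member. The fluoro member's reaction energy at B3LYP-D3(BJ)/def2-TZVP amounts to -39.1 kcal/mol, the tert-butyl member's to -28.8 kcal/mol; the two differ by 10.3 kcal/mol, with the fluoro member the lower. The difference, the tert-butyl member's reaction energy less the fluoro member's, is itself a reaction energy: that of a formal exchange, the tert-butyl member's reaction run forwards and the fluoro member's run backwards. The fluoro member's reaction energy shifts by +5.4 kcal/mol between B3LYP-D3(BJ)/def2-SVP and B3LYP-D3(BJ)/def2-TZVP; the tert-butyl member's shifts by +6.7 kcal/mol; the difference was +9.0 kcal/mol and becomes +10.3 kcal/mol: a change of 1.3 kcal/mol. For 461 counted pairs from 357 reactions of the class, one reaction energy shifts by 6.2 kcal/mol and a pair's difference by 0.4 kcal/mol (median sizes); in eight pairs out of ten the difference changes by 1.1 kcal/mol at most; for the 393 pairs that can be ranked at B3LYP-D3(BJ)/def2-SVP, the ranking at B3LYP-D3(BJ)/def2-TZVP is the same in 382, reversed in none and too close to call in 11; this pair is one of the pairs counted for the class. Given a further pair from this class, take the difference as it stands at B3LYP-D3(BJ)/def2-SVP and use that value at B3LYP-D3(BJ)/def2-TZVP: eight pairs out of ten stay within 1.1 kcal/mol; in 382 of the 393 ranked pairs the lower member stays the same; one reaction energy alone shifts by 6.2 kcal/mol in the median, at least double the 0.4 kcal/mol of a difference; the accuracy of either level is not what these counts test. Carried over unchanged, this pair's difference would be off by 1.3 kcal/mol, outside the 1.1 kcal/mol allowed; the fluoro member stays the lower member, at B3LYP-D3(BJ)/def2-SVP and at B3LYP-D3(BJ)/def2-TZVP.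

How often such an estimate holds was counted on some computed cases of the class; for further cases it may hold less often.

On the same geometries the more reliable ωB97M-V/def2-TZVP gives reaction energies of -45.8 kcal/mol for the fluoro member and -36.3 kcal/mol for the tert-butyl member.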